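Which bonds change in `Cl[C:4]#[CH:8].C[B:3](C)[Cl:1]>>C[B:3](C)/[C:4](Cl)=[CH:8]\[Cl:1]`, and how high is the barrier?

Two bonds have to be made, C4-B3 and C8-Cl1, and one has to be broken, B3-Cl1. As drawn, from left to right, this step is a haloboration of an alkyne, boron and the halogen adding to one side over four centres. The alkyne `[CH:8]#[C:4]Cl` has two carbons joined by the triple bond C4-C8: C4 carries a chlorine atom and C8 carries a hydrogen atom. The borane `C[B:3](C)[Cl:1]` has three substituents on B3, namely two methyl groups and Cl1. Neither molecule carries a formal charge. In the product `C[B:3](C)/[C:4](Cl)=[CH:8]\[Cl:1]`, C4-C8 is drawn as a double bond, C4 now bears B3 beside its chlorine, and C8 now bears Cl1 beside its hydrogen, with B3 and Cl1 cis across that double bond.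

The geometries come from B3LYP-D3(BJ)/def2-SVP; the barriers, electronic energies in the gas phase, count from the separated molecules. This step's barrier reads 18.1 kcal/mol at B3LYP-D3(BJ)/def2-SVP and 21.4 kcal/mol at B3LYP-D3(BJ)/def2-TZVP, a move by +3.3 kcal/mol. In its class 87 steps are computed alike, median move +4.1 kcal/mol; eight of ten are found in the span from +2.8 kcal/mol to +5.2 kcal/mol: this step lies inside that span. For a next step computed alike, put the B3LYP-D3(BJ)/def2-TZVP barrier at the B3LYP-D3(BJ)/def2-SVP barrier plus the class's median, allowance 1.3 kcal/mol: eight of ten or more of the counted steps lay inside. Taken as it is, this step's barrier at B3LYP-D3(BJ)/def2-SVP misses the one at B3LYP-D3(BJ)/def2-TZVP by 3.3 kcal/mol; the sum comes to 22.2 kcal/mol with the median, 0.8 kcal/mol away: within the allowance. This step is itself among the 87 steps counted.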